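Bonds to make and break in `C[Si-:5](C)[S@H+:7]CCc1ccc(Cl)cc1>>C[SiH:5](C)[S:7]CCc1ccc(Cl)cc1`: Si5-H7 forms and S7-H7 breaks. As drawn, from left to right, this step is a shift of a hydrogen from sulfur to silicon in the Lewis adduct of a silylene with a single thiol molecule, the second half of the insertion into the S-H bond, computed in the gas phase. Now the neighbours of the reacting atoms. Si5 carries two methyl groups and is bonded to S7. S7 carries H7 and a two-carbon chain that ends in a chlorophenyl ring. The drawing puts a formal negative charge on Si5 and a formal positive charge on S7. The product drawing has the former H7 on Si5 and leaves both atoms formally neutral. So H7 moves between two atoms that are already bonded to each other, and the Si5-S7 link is drawn single on both sides.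

Open questions for later me: how long are the two bonds to H7 at the saddle point, how far has each one come, and where does that point lie between the two ends? How does charge shift among Si5, S7 and H7? How high is the barrier, and where does the step end?

Geometry comes next. For the breaking bond, the optimised structure starts with S7-H7 measuring 1.35 Å at the reactant end of the path. The saddle point has Si5-H7 at 1.67 Å and S7-H7 at 1.66 Å at the transition state, along with a single imaginary frequency of 869i cm-1. The reference for the new bond is Si5-H7 measuring 1.49 Å at the product end of the path.

How far along is each bond? Bond orders are Wiberg bond orders in the IAO basis and charges are IAO charges, at B3LYP-D3(BJ)/def2-SVP. At the transition state, Si5-H7 and S7-H7 are about equally far along. In figures, Si5-H7 has made 60% of its change in bond order at the transition state, and S7-H7 has made 60% of its change in bond order. The orders behind those figures are Si5-H7 with a bond order of 0.54 and S7-H7 with a bond order of 0.41. And the link drawn single throughout? Here the calculation has Si5-S7 with a bond order of 0.65.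

Where does the saddle point lie? This is a central transition state, with a synchronicity of 1.00 at the transition state. What is the shape of the path? Along the path the bonds change in one stage. In the motion across the saddle point, of the stretching of the two forming and breaking bonds in the imaginary mode, Si5-H7 makes up 33%, and of the stretching of the two forming and breaking bonds in the imaginary mode, S7-H7 makes up 67%.

Next, the charges, each atom compared with itself. Silicon goes from a charge of 0.30 e on Si5 at the reactant end of the path to a charge of 0.55 e on Si5 at the transition state. Sulfur goes from a charge of 0.14 e on S7 at the reactant end of the path to a charge of -0.11 e on S7 at the transition state. The travelling atom goes from a charge of 0.09 e on H7 at the reactant end of the path to a charge of 0.04 e on H7 at the transition state.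

Energies are the last thing to pin down. For these, here the level is ωB97M-V/def2-TZVP//B3LYP-D3(BJ)/def2-SVP in the gas phase, energies are told in electronic energy and a barrier is measured from the minimum at the reactant end of the path, save where something else is named. How high is the pass? The move of H7 costs an 11.5 kcal/mol barrier at ωB97M-V/def2-TZVP//B3LYP-D3(BJ)/def2-SVP in the gas phase, in electronic energy, above the minimum at the reactant end of the path. And where does the step end? The end point comes out at a -58.5 kcal/mol reaction energy at ωB97M-V/def2-TZVP//B3LYP-D3(BJ)/def2-SVP in the gas phase, in electronic energy, between the minima at the two ends of the path.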